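`CCC(=O)[N-:8][N+:4](C)=[CH2:5].C[C:7]#[CH:6]`

Two bonds have to be made, C5-C6 and N8-C7, and the drawing of the step shows where they go: `CCC(=O)[N-:8][N+:4](C)=[CH2:5].C[C:7]#[CH:6]>>CCC(=O)[N:8]1[N:4](C)[CH2:5][CH:6]=[C:7]1C`. The step drawn here, read from left to right, is a 1,3-dipolar cycloaddition of an azomethine imine to an alkyne.

In the azomethine imine, N4 carries a positive formal charge, a methyl group and a double bond to the methylene carbon C5. Its neighbour N8 carries a negative formal charge and the propanoyl group. In the alkyne, C6 is the carbon that bears hydrogen and C7 the carbon that bears a methyl group. C5 has to bond to C6, and N8 has to bond to C7. No bond is drawn as broken outright. C5-N4 drops to a single bond, and C6-C7 goes from triple to double as drawn. On the right stands a ring of five atoms, two of them nitrogen, with one carbon-carbon double bond and the propanoyl group on a ring nitrogen.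

From here on the path itself is the subject. Energies are given in electronic energy at B3LYP-D3(BJ)/def2-SVP in the gas phase and a barrier is counted from the complex of the two partners, unless something else is named. Bond orders are Wiberg bond orders in the IAO basis. The atoms to look at are C5 and C6 on one side and N8 and C7 on the other. 1% of the way along the stretch of the path in which the bonds change, the electronic energy at B3LYP-D3(BJ)/def2-SVP in the gas phase lies 5.2 kcal/mol above the complex of the two partners; C5-C6 measures 2.66 Å (bond order 0.06), N8-C7 measures 2.74 Å (0.05).

With C5-C6 and N8-C7 in view, the next matter is the saddle point of the path. Where does the transition state lie? 31% of the stretch of the path in which the bonds change lies before the transition state. Early or late is judged here by the bond orders: on average the two forming bonds have come 26% of their way at the transition state (early under 40%, late over 60%), which makes it early; the place on the way, in per cent of the stretch, is a second measure.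

The height of that saddle point comes next. How high is the transition state? The climb comes out as an 11.3 kcal/mol barrier in electronic energy above the complex of the two partners at B3LYP-D3(BJ)/def2-SVP in the gas phase. Right beside it stands a 14.7 kcal/mol barrier in electronic energy above the complex of the two partners at ωB97M-V/def2-TZVP//B3LYP-D3(BJ)/def2-SVP in the gas phase.

The drawing of the step shows C5-C6 and N8-C7 as finished bonds on the right, and it leaves their timing open. Do these two bonds change together or one after the other? Along the path C5-C6 changes before N8-C7. Along the path the bonds change in one stage. C5-C6 reaches half of its change at 40% of the stretch of the path in which the bonds change, and N8-C7 reaches half of its change at 62% of that stretch.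

On the product side of the transition state, C5-C6 and N8-C7 are the bonds to read again. 99% of the way along the stretch of the path in which the bonds change, the electronic energy at B3LYP-D3(BJ)/def2-SVP in the gas phase lies 44.9 kcal/mol below the complex of the two partners; C5-C6 measures 1.52 Å (bond order 1.00), N8-C7 measures 1.56 Å (0.96). From the point at 99% of that stretch the energy has 10.8 kcal/mol yet to fall to the minimum at the product end of the path. The step has a reaction energy that comes to -55.7 kcal/mol in electronic energy between the minima at the two ends of the path at B3LYP-D3(BJ)/def2-SVP in the gas phase.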